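A: Start from the drawing. The reactant is `CO[CH:8]1C[N:1](C)C1`, a ring of four atoms: one nitrogen, three carbons. N1 carries a methyl group, and C8, the ring carbon opposite N1, carries a methoxy group and the hydrogen H8.

B: And the product?

A: It is `CO[C-]1C[NH+](C)C1`. With labels the whole change reads `CO[CH:8]1C[N:1](C)C1>>CO[C-:8]1C[NH+:1](C)C1`. H8 leaves C8 and ends on N1, so C8 is drawn with a negative formal charge and N1 with a positive one. The skeleton is drawn unchanged.

B: Two bonds, then?

A: Two. C8-H8 breaks. N1-H8 forms. The ring bonds, the methoxy group and the methyl group on N1 are drawn alike on both sides.

B: N1 and C8 are not bonded to one another. What ring do the reacting atoms make at the transition state?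

A: A ring of four atoms, in the calculation.

B: Where on the path does the saddle point lie?

A: On that point, the saddle point is late.

B: Then how high is it? State your convention before you answer.

A: Throughout, energies are given in electronic energy at ωB97M-V/def2-TZVP//B3LYP-D3(BJ)/def2-SVP in the gas phase, unless something else is named, and a barrier is counted from the minimum at the reactant end of the path. For this hydrogen shift the computed path has a barrier of 78.3 kcal/mol in electronic energy above the minimum at the reactant end of the path at ωB97M-V/def2-TZVP//B3LYP-D3(BJ)/def2-SVP in the gas phase.

B: And what separates the two ends?

A: The same path shows a reaction energy of 67.3 kcal/mol in electronic energy between the minima at the two ends of the path at ωB97M-V/def2-TZVP//B3LYP-D3(BJ)/def2-SVP in the gas phase.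

B: Now put that number aside. What could one have said beforehand, from related reactions alone? Which reactions count as related?

A: Here is the definition, and then the count. What makes these reactions one class: N1-H8 forms, and C8-H8 breaks; one reactant molecule; the data set of Grambow, Pattanaik and Green, computed anew at B3LYP-D3(BJ)/def2-SVP. Nothing else is shared by rule. The numbers of the class are counted over 52 of the reactions of this class from the data set of Grambow, Pattanaik and Green that we have computed anew, drawn by lot, each with a path of our own that joins its two ends.

B: Where does that set sit?

A: Its anchor is a median barrier of the class of 75.6 kcal/mol in electronic energy above the minimum at the reactant end of the path. The spread is marked by a 10th-percentile barrier of the class of 64.9 kcal/mol and a 90th-percentile barrier of the class of 88.3 kcal/mol.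

B: The median includes our own case. What comes out when it is taken away?

A: For the barrier, the class card's estimate of 75.3 kcal/mol for the barrier in electronic energy above the minimum at the reactant end of the path at ωB97M-V/def2-TZVP//B3LYP-D3(BJ)/def2-SVP in the gas phase, made without this reaction, came out 3.0 kcal/mol too low.

B: How good is such a card by its own count?

A: Tested on itself, it shows a mean absolute error of 8.9 kcal/mol for the card's own estimate of the barrier in electronic energy (the median of the other members), each member left out in turn.

B: On to geometry. What lengths does the set give for the two bonds?

A: The count yields a median N1-H8 length of 1.18 Å at the transition states of the class and a median C8-H8 length of 1.39 Å. At the short end of the nitrogen-hydrogen distances stands a 10th-percentile N1-H8 length of 1.12 Å.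

B: And for our reaction, what does the optimised saddle point have?

A: It has N1-H8 at 1.21 Å and C8-H8 at 1.63 Å at the transition state.

B: How did the card do on the forming bond?

A: There, the class card's estimate of 1.18 Å for N1-H8 at the transition state, made without this reaction, came out 0.03 Å too short.

B: And on the breaking one?

A: For that bond, the class card's estimate of 1.39 Å for C8-H8 at the transition state, made without this reaction, came out 0.24 Å too short.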